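`C[C:8](Cl)=[C:9]=O.O=[C:7]=[CH:3]Br`

A methyl group and a chlorine atom sit on C8 of `C[C:8](Cl)=[C:9]=O`, and C8 is doubly bonded to C9, which carries an oxygen. A bromine atom and a hydrogen sit on C3 of `O=[C:7]=[CH:3]Br`, and C3 is doubly bonded to C7, which carries the other oxygen. The step as drawn is `C[C:8](Cl)=[C:9]=O.O=[C:7]=[CH:3]Br>>C[C@:8]1(Cl)[C:9](=O)[C@H:3](Br)[C:7]1=O`. As drawn, from left to right, this step is a [2+2] cycloaddition of two ketenes to a cyclobutane-1,3-dione. The two molecules join crosswise: C8-C7 and C9-C3 form. C8-C9 drops to a single bond, and C3-C7 drops to a single bond. The new four-membered ring has C9 and C7 as ketone carbons on opposite corners, with C8 between them bearing methyl and chlorine, and C3 across from it bearing bromine and hydrogen. Barriers from the separated molecules, in electronic energy, in the gas phase, on geometries optimised at B3LYP-D3(BJ)/def2-SVP. 14.0 kcal/mol at M06-2X/def2-TZVP, 13.7 kcal/mol at ωB97M-V/def2-TZVP: this step's barrier moves by -0.3 kcal/mol between the two. For that change the class's median is -0.5 kcal/mol over 50 steps computed alike; eight of ten lie between -1.4 kcal/mol and +0.1 kcal/mol; this step lies inside that span. The class's median move is small, -0.5 kcal/mol, so it is the allowance that counts; what carries over to a next step computed alike is the barrier at M06-2X/def2-TZVP plus the class's median, with an allowance of 0.9 kcal/mol, as an estimate of the barrier at ωB97M-V/def2-TZVP: eight of ten or more of the counted steps lay inside. With nothing added this step's barriers at M06-2X/def2-TZVP and at ωB97M-V/def2-TZVP lie 0.3 kcal/mol apart; once the median is added the distance is 0.2 kcal/mol (the sum: 13.5 kcal/mol): within the allowance. The 50 steps counted include this step.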